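Question: for the ring closure `FC(F)(F)/[C:1](=[CH:9]/[CH:2]=[CH2:4])[CH:7]=[CH2:6]>>FC(F)(F)[C:1]1=[CH:7][CH2:6][CH2:4][CH:2]=[CH:9]1`, how high is the barrier, how long is the new bond at the saddle point, and where along the path does the saddle point lie?

The forecaster could see the two drawn structures, the list of bonds that change, and the method that was to be applied; it could see no energy, no distance and no bond order. The drawings themselves say this much. The reactant `[CH2:4]=[CH:2]/[CH:9]=[C:1](\[CH:7]=[CH2:6])C(F)(F)F` is an open chain of six carbon atoms with three double bonds, and C1, one carbon of the middle double bond, carries the trifluoromethyl group. The chain ends are C4 and C6. In the product `FC(F)(F)[C:1]1=[CH:7][CH2:6][CH2:4][CH:2]=[CH:9]1` these two are joined, so a six-membered ring has closed. C4-C6 forms. C4-C2 drops to a single bond, C9-C1 drops to a single bond, and C7-C6 drops to a single bond. C2-C9 rises to a double bond, and C1-C7 rises to a double bond.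

The forecaster reasoned that this is a thermal six-electron ring closure of a triene. It thought that the two vinyl ends would have to turn toward each other, and that this turning would add to the barrier. The trifluoromethyl group was expected to count for little, since the forecaster judged that its carbon makes no new bond. The barrier should therefore lie close to that of the unsubstituted triene, in the forecaster's view. For the new bond the forecaster pictured a contact still long compared with the finished single bond. The forecaster argued that the reshaping of the chain into a ring would already have gone a good way at that point, and it reasoned that the saddle point would be central.

Now the calculation, beginning with geometry. The optimised saddle point, marked by a single imaginary frequency of 567i cm-1, has a C4-C6 distance of 2.26 Å at the transition state. On this distance, the forecast of 2.15 Å for C4-C6 is 0.11 Å shorter than the calculated value and counts as a hit. When the ring is closed the calculation finds a C4-C6 distance of 1.53 Å at the product end of the path.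

A convention is needed for the next question: by bond order is meant the Wiberg bond order in the IAO basis, by charge the IAO charge, at B3LYP-D3(BJ)/def2-SVP. The computed saddle point shows a bond order of 0.42 for C4-C6 at the transition state. The three bonds that give up their double bonds in the drawings come with a bond order of 1.48 for C4-C2, a bond order of 1.40 for C9-C1 and a bond order of 1.49 for C7-C6. The two bonds that take up the new double bonds carry a bond order of 1.43 for C2-C9 and a bond order of 1.38 for C1-C7. Along the way, the path has a single stage, and C4-C6 stands at 41% of its change in bond order at the transition state. As to the place of the saddle point, the blind forecast that the transition state would be central holds: the transition state is central.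

The energies remain, and they too need their convention: barriers are counted from the minimum at the reactant end of the path; unless something else is named they are given in electronic energy, in the gas phase, at ωB97X-D/def2-TZVP//B3LYP-D3(BJ)/def2-SVP. The closure as a whole comes with a reaction energy of -27.9 kcal/mol in electronic energy between the minima at the two ends of the path at ωB97X-D/def2-TZVP//B3LYP-D3(BJ)/def2-SVP in the gas phase. For the climb, the barrier in electronic energy above the minimum at the reactant end of the path in the gas phase, always with the saddle point and the minima on both sides as optimised at B3LYP-D3(BJ)/def2-SVP, comes to 19.2 kcal/mol at B3LYP-D3(BJ)/def2-SVP, 20.4 kcal/mol at B3LYP/6-31G(d), 20.1 kcal/mol at B3LYP-D3(BJ)/def2-TZVP, 22.5 kcal/mol at M06-2X/6-311+G(d,p) and 23.4 kcal/mol at ωB97X-D/def2-TZVP. The blind forecast of 30.0 kcal/mol for the barrier in electronic energy above the minimum at the reactant end of the path at ωB97X-D/def2-TZVP//B3LYP-D3(BJ)/def2-SVP in the gas phase lies 6.6 kcal/mol over the calculated value.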